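`O=[S@:1](c1ccc(Cl)cc1)[O:7][CH2:9][C:5]#[CH:8]>>O=[S:1](c1ccc(Cl)cc1)([CH:8]=[C:5]=[CH2:9])=[O:7]`

`N#C[S@:1](=O)[O:7][CH2:9][C:5]#[CH:8]>>N#C[S:1](=O)([CH:8]=[C:5]=[CH2:9])=[O:7]`

As drawn, from left to right, either reaction is a [2,3] rearrangement of a propargyl sulfinate to an allenyl sulfone.

The two structures differ in one group: the 4-chlorophenyl member carries a 4-chlorophenyl ring on sulfur S1, and the cyano member carries a cyano group in the same place. The rest of the drawing is common to both. In each reactant, S1 bears a doubly bound oxygen, the varied group and the ester oxygen O7; O7 is joined to the methylene carbon C9, and C9 to C5, the inner carbon of a terminal alkyne whose outer carbon is C8. In both reactions a new bond C8-S1 forms and C9-O7 breaks. C5-C9 is a single bond in the reactant and a double bond in the product; C8-C5 is a triple bond in the reactant and a double bond in the product; O7-S1 is a single bond in the reactant and a double bond in the product. The varied group stands directly on S1, an atom that gains a bond, and no drawn bond to it changes: it is attached through a ring carbon in the 4-chlorophenyl member and through the carbon of the cyano group in the cyano member. The products are sulfones: S1 bears two doubly bound oxygens, the varied group and C8, the end of the allene chain C8, C5, C9.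

Both members' barriers are counted from the reactant at its lowest located minimum; at 1.0 kcal/mol or less a gap counts as too close to call; no structure is optimised anew for either level: the geometries are those of B3LYP-D3(BJ)/def2-SVP; the kind of energy and the medium stay the same throughout: electronic energy, in the gas phase.

The 4-chlorophenyl member comes to a barrier of 32.5 kcal/mol at B3LYP-D3(BJ)/def2-SVP, the cyano member to one of 38.9 kcal/mol: the 4-chlorophenyl member has the lower barrier, by 6.4 kcal/mol.

The barriers at B3LYP-D3(BJ)/def2-TZVP are 26.7 kcal/mol for the 4-chlorophenyl member and 31.5 kcal/mol for the cyano member; between the two lies a gap of 4.8 kcal/mol, the 4-chlorophenyl member being the lower.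

The barriers move by -5.8 kcal/mol for the 4-chlorophenyl member and by -7.4 kcal/mol for the cyano member between B3LYP-D3(BJ)/def2-SVP and B3LYP-D3(BJ)/def2-TZVP: the gap (the cyano member's barrier less the 4-chlorophenyl member's) goes from +6.4 kcal/mol to +4.8 kcal/mol and so moves by 1.6 kcal/mol.

Over 39 counted pairs, made of 33 reactions of this class, the median size of a barrier's move is 6.1 kcal/mol, that of a gap's move 0.4 kcal/mol; 1.0 kcal/mol or less is the move of eight gaps in ten; the order that is called at B3LYP-D3(BJ)/def2-SVP, in 13 pairs, stands at B3LYP-D3(BJ)/def2-TZVP in 7, is turned round in none and is too close to call in 6; this pair is among those counted.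

With a further pair of the class in view, the gap at B3LYP-D3(BJ)/def2-SVP stands for the gap at B3LYP-D3(BJ)/def2-TZVP, give or take 1.0 kcal/mol in eight cases of ten; the barriers themselves move at least twice as far: 6.1 kcal/mol in the median against 0.4 kcal/mol; these numbers leave aside how near either level comes to the truth.

For this pair the gap's move is 1.6 kcal/mol: beyond the 1.0 kcal/mol that covers eight cases of ten; the 4-chlorophenyl member has the lower barrier at B3LYP-D3(BJ)/def2-SVP and at B3LYP-D3(BJ)/def2-TZVP alike: the order holds.

How often such an estimate holds was counted on some computed cases of the class; for further cases it may hold less often.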